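Student: when somebody quotes the barrier of this cycloaddition, which number do they mean?

Start with the drawn structures. The diene `FC(F)(F)/[CH:5]=[CH:9]/[CH:1]=[CH2:7]` carries a trifluoromethyl group on C5, and its other end, C7, is a plain methylene. The alkene `CO/[CH:3]=[CH:6]/C#N` carries a methoxy group on C3 and a cyano group on C6. Two bonds form, C7-C3 and C5-C6, and they close a six-membered carbon ring in `CO[C@H:3]1[CH2:7][CH:1]=[CH:9][C@H:5](C(F)(F)F)[C@@H:6]1C#N`. Within the diene, C1-C9 rises to a double bond, while C5-C9 and C1-C7 drop to single bonds, as does the alkene's C3-C6.

From these groups alone the forecaster reasoned that the cyano group on C6 would draw density out of the alkene, while the methoxy group on C3 would push it back. It reasoned that the trifluoromethyl group should weaken the diene as the giving partner. With both partners dulled and three substituents on neighbouring ring carbons, the forecaster expected a climb above that of an unadorned diene and cyanoalkene pair. For the reaction energy, the forecaster thought that trading two pi bonds for two sigma bonds should release much energy, and that the lost conjugation of the methoxy and cyano groups with the alkene would trim it.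

Now a convention is needed: barriers are counted from the separated molecules; unless something else is named they are given in electronic energy, in the gas phase, at ωB97M-V/def2-TZVP//B3LYP-D3(BJ)/def2-SVP. For the endo saddle point, a ring of six reacting atoms, the calculation finds a barrier of 27.6 kcal/mol in electronic energy above the separated molecules at ωB97M-V/def2-TZVP//B3LYP-D3(BJ)/def2-SVP in the gas phase. On that height, the blind forecast of 22.0 kcal/mol for the barrier in electronic energy above the separated molecules at ωB97M-V/def2-TZVP//B3LYP-D3(BJ)/def2-SVP in the gas phase came out 5.6 kcal/mol too low. The product side lies at a reaction energy in electronic energy between the separate, relaxed molecules of the two sides at ωB97M-V/def2-TZVP//B3LYP-D3(BJ)/def2-SVP in the gas phase that comes to -40.0 kcal/mol. The blind forecast of -36.0 kcal/mol for the reaction energy in electronic energy between the separate, relaxed molecules of the two sides at ωB97M-V/def2-TZVP//B3LYP-D3(BJ)/def2-SVP in the gas phase came out 4.0 kcal/mol too high.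

The same saddle point can be quoted in other kinds of energy. With vibrations at rest included, one has a barrier of 28.9 kcal/mol in electronic energy with zero-point energy above the separated molecules at ωB97M-V/def2-TZVP//B3LYP-D3(BJ)/def2-SVP in the gas phase. The enthalpy of activation is the difference in heat content between the saddle point and the starting molecules, thermal energy included. Here it appears as a barrier of 28.1 kcal/mol in enthalpy above the separated molecules at ωB97M-V/def2-TZVP//B3LYP-D3(BJ)/def2-SVP in the gas phase. The next kind is a barrier of 42.4 kcal/mol in free energy (harmonic, 1 atm) above the separated molecules at ωB97M-V/def2-TZVP//B3LYP-D3(BJ)/def2-SVP in the gas phase. Treating the soft vibrations differently leaves a barrier of 43.2 kcal/mol in free energy (low modes after Grimme, 1 atm) above the separated molecules at ωB97M-V/def2-TZVP//B3LYP-D3(BJ)/def2-SVP in the gas phase. Changing the standard state as well leaves a barrier of 41.3 kcal/mol in free energy (low modes after Grimme, 1 M) above the separated molecules at ωB97M-V/def2-TZVP//B3LYP-D3(BJ)/def2-SVP in the gas phase.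

Next the method is varied: with the saddle point and the minima on both sides kept as optimised at B3LYP-D3(BJ)/def2-SVP, the barrier in electronic energy above the separated molecules in the gas phase comes to 20.6 kcal/mol at B3LYP-D3(BJ)/def2-SVP, 26.9 kcal/mol at M06-2X/def2-TZVP, 18.7 kcal/mol at PBE0-D3(BJ)/def2-SVP and 27.6 kcal/mol at ωB97M-V/def2-TZVP. In terms of shifts, set against B3LYP-D3(BJ)/def2-SVP, M06-2X/def2-TZVP//B3LYP-D3(BJ)/def2-SVP raises the barrier, counted from the separated molecules, by 6.3 kcal/mol, both in electronic energy in the gas phase. Likewise, set against B3LYP-D3(BJ)/def2-SVP, PBE0-D3(BJ)/def2-SVP//B3LYP-D3(BJ)/def2-SVP lowers the barrier, counted from the separated molecules, by 1.9 kcal/mol, both in electronic energy in the gas phase.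

Last come the surroundings. For acetonitrile, going from the gas phase to the SMD (solvation model based on density) continuum model of acetonitrile at B3LYP-D3(BJ)/def2-SVP, in electronic energy, moves the barrier, counted from the separated molecules, by 0.3 kcal/mol, which counts as about the same. For toluene, going from the gas phase to the SMD (solvation model based on density) continuum model of toluene at B3LYP-D3(BJ)/def2-SVP, in electronic energy, raises the barrier, counted from the separated molecules, by 1.1 kcal/mol.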